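The opening thought on seeing the structures goes to the open chain in this drawing: `COC(=O)[C:9](/[CH:7]=[CH:2]/c1ccccn1)=[N+:4]=[N-:6]>>COC(=O)[C:9]1=[CH:7][C@@H:2](c2ccccn2)[N:6]=[N:4]1`. The step drawn here, read from left to right, is a 1,5-electrocyclisation of a vinyldiazo compound to a 3H-pyrazole. Read as a bench chemist reads a scheme, the left side has a diazo group on C9, a methyl ester on that same carbon, and an alkene running from C7 to C2 with a pyridine ring attached at C2. The product carries a five-membered ring with two nitrogens in it. C2-N6 forms, C7-C9 rises to a double bond, and C2-C7 and N4-C9 drop to single bonds. In the product C2 carries four single bonds, one of them to the pyridine ring.

The forecaster pictured the chain of N6, N4, C9, C7 and C2 folding until the end nitrogen reached the far alkene carbon. It reasoned that one concerted closure would do the whole job. The forecaster thought the cost should lie in bending the chain and in moving charge around. The forecaster argued that conjugation should stabilise the diazo reactant at the ester group, which should raise the barrier somewhat. The pyridine ring was expected to lose its conjugation as C2 turned tetrahedral, and that loss should add another penalty. The forecaster also reasoned that the climb would start from the best reactant shape, and that reaching a shape ready to fold should add to the cost. All of these costs should go into the forecast barrier. The forecaster expected the forming C2-N6 contact to be still stretched at the transition state, and it expected the transition state to be central.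

Now to the calculation. Barriers are counted from the reactant at its lowest located minimum; unless something else is named they are given in electronic energy, in the gas phase, at ωB97M-V/def2-TZVP//B3LYP-D3(BJ)/def2-SVP. The height of the climb comes next. The calculation arrives at a barrier in electronic energy above the reactant at its lowest located minimum at ωB97M-V/def2-TZVP//B3LYP-D3(BJ)/def2-SVP in the gas phase that comes to 29.0 kcal/mol. The blind forecast of 24.0 kcal/mol for the barrier in electronic energy above the reactant at its lowest located minimum at ωB97M-V/def2-TZVP//B3LYP-D3(BJ)/def2-SVP in the gas phase lies 5.0 kcal/mol under the calculated value. The step as a whole carries a -2.6 kcal/mol reaction energy in electronic energy between the separate, relaxed molecules of the two sides at ωB97M-V/def2-TZVP//B3LYP-D3(BJ)/def2-SVP in the gas phase. The saddle point has a single imaginary frequency of 345i cm-1. The path runs in one stage.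

Then the new bond itself. The optimised structure has a C2-N6 distance of 2.15 Å at the transition state. The forecast of 2.20 Å for C2-N6 is 0.05 Å longer than the calculated value and counts as a hit. Next comes a C2-N6 distance of 1.47 Å at the product end of the path.

How far has the closure come at the saddle point? The charges are IAO charges and the bond orders are of Wiberg's kind, in the IAO basis, at B3LYP-D3(BJ)/def2-SVP. The structure there shows C2-N6 with a bond order of 0.43 at the transition state and C7-C9 with a bond order of 1.46. Beside them stand C2-C7 with a bond order of 1.33 and N4-N6 with a bond order of 2.13. C2-N6 stands at 40% of its change in bond order. The blind forecast that the transition state would be central does not hold: the transition state is early.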